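`[BH3-:4][NH3+:9].CC(C)[CH:1]=[O:3]`

Which bonds change when the adduct of borane and ammonia reduces an aldehyde in a single step, and how high is the barrier of that step?

Boron B4 carries three hydrogens, among them H4, and a formal negative charge. Its neighbour N9 carries three hydrogens, among them H9, and a formal positive charge. On the other molecule, the aldehyde carbon C1 bears one hydrogen and an isopropyl group and is double-bonded to O3, which carries no further substituent. Written out with these labels, the step is `[BH3-:4][NH3+:9].CC(C)[CH:1]=[O:3]>>[BH2:4][NH2:9].CC(C)[CH2:1][OH:3]`.

Reading across the arrow, H4 stands on B4 on the left and on C1 on the right. H9 stands on N9 on the left and on O3 on the right. Two bonds must therefore break, B4-H4 and H9-N9, and two must form, H4-C1 and H9-O3. The carbon-oxygen double bond has no place in the product: C1-O3 drops to a single bond. C1 ends with two hydrogens beside the isopropyl group, and O3 ends with the former H9. The organic product is a primary alcohol, its carbinol carbon bound to one carbon neighbour. On the other side of the arrow, B4 and N9 stay bonded to each other, and each keeps two hydrogens. The two formal charges of the adduct are absent from the drawn product. The whole exchange belongs to one step, with one saddle point between the complex of the two molecules and the products. How high is that saddle point?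

Energies are electronic, at B3LYP-D3(BJ)/def2-SVP; the barrier is counted from the complex of the two partners; each number in a solvent rests on single points at the gas-phase geometries and is set against the gas phase; 0.5 kcal/mol or less counts as about the same. The calculation finds a barrier of 10.3 kcal/mol in the gas phase. In the conductor-like model acetonitrile raises the barrier by 3.8 kcal/mol and toluene raises it by 2.2 kcal/mol. In SMD acetonitrile raises the barrier by 5.1 kcal/mol and toluene raises it by 2.5 kcal/mol. Between the conductor-like model and SMD the barrier differs most for acetonitrile: by 1.3 kcal/mol, SMD's being the higher. Charges are IAO charges. The named atoms are B4 and N9 of the adduct, C1 and O3 of the aldehyde, and the transferred hydrogens H4 and H9; at them the bonds B4-H4 and H9-N9 break, H4-C1 and H9-O3 form, and C1-O3 drops to a single bond. The named atoms bear about as much charge, whatever its sign, at the transition state as at the reactant end of the path. Take 100 steps computed alike whose named atoms bear about as much charge, signs aside, at the transition state: acetonitrile in the conductor-like model lowers the barrier in 51 of them, leaves it about the same in 33 and raises it in 16; this step is among the 16 with the higher barrier; in SMD acetonitrile raises this step's barrier.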